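What the forecaster could see in this case was a pair of structures, the bonds that change, the level and the medium. It saw no number of the calculation: no energy, no length, no charge. The reaction as drawn is `C[SiH:9](C)[C:2](C1CCCC1)=[O:5]>>C[SiH:9](C)[O:5][C:2]C1CCCC1`. As drawn, from left to right, this step is a 1,2-shift of silicon from carbon to oxygen in an acylsilane.

In the reactant, C2 is the carbonyl carbon. It is double-bonded to O5, singly bonded to Si9, and singly bonded to a cyclopentyl group. Si9 carries two methyl groups and one hydrogen besides. The cyclopentyl group is a ring of five carbons, and it keeps all its bonds as drawn. Reading across the arrow, Si9-O5 forms, Si9-C2 breaks and C2-O5 drops to a single bond. C2 ends with two bonds, one to O5 and one to the ring, and it bears no hydrogen. Si9 keeps its two methyl groups and its hydrogen, now attached through O5. The drawing leaves open the height of the barrier, the lengths of the two silicon bonds at the transition state, and where on the path that structure lies.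

From these structures the forecaster pictured a transition state with silicon bridging C2 and O5 at once. It reasoned that a large, soft atom like silicon would tolerate such bridging. The forecaster judged the strong bond to oxygen to be the driving force of the shift. The forecaster argued that the divalent carbon of the product should still make the step run uphill. The forecaster concluded that a product lying above the reactant should give a transition state resembling the product, and that this transition state would be late. The Si9-C2 distance was expected to lie far beyond a normal bond. The Si9-O5 distance was expected to be close to a normal single bond. The forecaster expected a barrier of the kind a thermal rearrangement has, and it guessed a single figure for it.

Take the bond that is lost. The path opens with Si9-C2 measuring 1.96 Å at the reactant end of the path. The optimised transition state has Si9-C2 measuring 2.06 Å at the transition state, and the forecast of 2.25 Å for Si9-C2 came out 0.19 Å too long. Now the bond that is gained. Its finished form appears with Si9-O5 measuring 1.74 Å at the product end of the path. In the same transition state the calculation has Si9-O5 measuring 1.85 Å at the transition state, and the forecast of 1.95 Å for Si9-O5 came out 0.10 Å too long, which counts as a hit.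

How high does the path climb to reach this geometry, and where does it end? For the energies, unless the sentence names something else, read every energy as electronic energy at ωB97X-D/def2-TZVP on geometries from B3LYP-D3(BJ)/def2-SVP in the gas phase and every barrier as measured from the reactant at its lowest located minimum. The step as a whole carries a reaction energy of 29.1 kcal/mol in electronic energy between the reactant and the product, each at its lowest located minimum at ωB97X-D/def2-TZVP//B3LYP-D3(BJ)/def2-SVP in the gas phase. For the climb to the transition state the calculation gives a 33.4 kcal/mol barrier in electronic energy above the reactant at its lowest located minimum at ωB97X-D/def2-TZVP//B3LYP-D3(BJ)/def2-SVP in the gas phase. The blind forecast of 31.0 kcal/mol for the barrier in electronic energy above the reactant at its lowest located minimum at ωB97X-D/def2-TZVP//B3LYP-D3(BJ)/def2-SVP in the gas phase came out 2.4 kcal/mol too low.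

The remaining question is the look of the transition state, and here bond orders, charges and the imaginary mode can be consulted. In what follows, by bond order is meant the Wiberg bond order in the IAO basis, by charge the IAO charge, at B3LYP-D3(BJ)/def2-SVP. The reactant end of the path has Si9 with a charge of 0.86 e at the reactant end of the path, C2 with a charge of 0.14 e and O5 with a charge of -0.39 e. The transition state has Si9 with a charge of 1.09 e at the transition state, C2 with a charge of 0.05 e and O5 with a charge of -0.47 e. This saddle point is characterised by a single imaginary frequency of 167i cm-1. As for the motion in that mode, of the stretching of the two forming and breaking bonds in the imaginary mode, Si9-O5 makes up 37%, and of the stretching of the two forming and breaking bonds in the imaginary mode, Si9-C2 makes up 63%. The path runs in two stages through a single transition state, with no minimum between them.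

The bonds themselves show an Si9-O5 bond order of 0.43 at the transition state and an Si9-C2 bond order of 0.48, alongside a C2-O5 bond order of 1.58. In terms of progress, Si9-O5 stands at 61% of its change in bond order, and Si9-C2 stands at 46% of its change in bond order. Si9-O5 is further along than Si9-C2 at the transition state. The two forming and breaking bonds have made 54% of their change in bond order on average at the transition state, and the calculation has a synchronicity of 0.86 at the transition state. The blind forecast that the transition state would be late does not hold: the transition state is central.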